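In the reaction `C[C:5]1=[CH:7][C@H:8](c2ccccc2)[O:1][C:9](=O)[CH2:2]1>>C[C:5](/[CH:7]=[CH:8]/c1ccccc1)=[CH2:2].O=[C:9]=[O:1]`, no bond has to be made between atoms that are unbonded in the reactant, and two bonds have to break: C2-C9 and C8-O1. The reactant is a six-membered cyclic ester. Reading round its ring, the carbonyl carbon C9 is joined to the ring oxygen O1, O1 is joined to C8, which carries the phenyl group and one hydrogen, and C8 is joined to C7. C7 is double-bonded to C5, which carries the methyl group, and the methylene carbon C2 links C5 back to C9. The two bonds that break end at C9 and at O1, and these two atoms are bonded to each other. C9, O1 and the carbonyl oxygen therefore leave as one unit, carbon dioxide, in which O1-C9 rises to a double bond. What remains is the open four-carbon chain C2, C5, C7, C8, and each end of it has lost a bond. C2-C5 rises to a double bond, C7-C8 rises to a double bond, and C5-C7 drops to a single bond. Three electron pairs are redistributed round the ring as drawn: the pair of the C2-C9 bond ends up between C2 and C5, the second pair between C5 and C7 ends up between C7 and C8, and the pair of the C8-O1 bond ends up between O1 and C9. C8 is a stereocentre in the reactant and an alkene carbon in the diene `[CH2:2]=[C:5](C)/[CH:7]=[CH:8]/c1ccccc1`, where the phenyl group and C5 stand trans across C7-C8 as drawn. One molecule thus gives two. Each number in a solvent rests on single points at the gas-phase geometries, in electronic energy at B3LYP-D3(BJ)/def2-SVP, and is set against the gas phase; the barrier is counted from the minimum at the reactant end of the path; up to 0.5 kcal/mol counts as about the same. The calculation finds a barrier of 29.2 kcal/mol in the gas phase. With the conductor-like model, acetonitrile lowers the barrier by 5.5 kcal/mol; toluene lowers it by 2.9 kcal/mol. With SMD, acetonitrile lowers the barrier by 4.4 kcal/mol; toluene lowers it by 2.1 kcal/mol. The two continuum models part most for acetonitrile: SMD gives a barrier 1.1 kcal/mol higher than the conductor-like model. Charges are IAO charges. The labelled atoms are C2, C5, C7, C8, C9 and O1, the ring atoms of the reactant as drawn, and at them C2-C9 and C8-O1 break, C2-C5, C7-C8 and O1-C9 each rises to a double bond, and C5-C7 drops to a single bond. At the transition state the labelled atoms bear 0.18 e more charge, signs aside, than at the reactant end of the path. Take 100 steps computed alike whose labelled atoms bear over 0.10 e more charge, signs aside, at the transition state: acetonitrile in the conductor-like model lowers the barrier in 64 of them, leaves it about the same in 20 and raises it in 16; this step is among the 64 with the lower barrier; in SMD acetonitrile lowers this step's barrier.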